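`C/[N:4]=[CH:3]/[CH:9]=[C:8](/c1cccc([N+](=O)[O-])c1)[CH3:6]>>C[NH:4]/[CH:3]=[CH:9]\[C:8](c1cccc([N+](=O)[O-])c1)=[CH2:6]`

`CC(C)(C)O/[C:8](=[CH:9]/[CH:3]=[N:4]/C)[CH3:6]>>CC(C)(C)O[C:8](/[CH:9]=[CH:3]\[NH:4]C)=[CH2:6]`

One class holds both reactions shown: taken from left to right as drawn, either one is a [1,5] sigmatropic shift of hydrogen from a methyl group, cis to the imine carbon and facing the lone pair of nitrogen, to the nitrogen of a 1-azadiene, giving a dienamine.

The one change between the two reactions is the group on C8: a 3-nitrophenyl ring in the 3-nitrophenyl member, a tert-butoxy group in the tert-butoxy member. Any chemist at the hood sees the same skeleton in both drawings. On the left-hand side of each reaction stands an open-chain imine: N4 carries a methyl group, the chain runs N4, C3, C9, C8, and C6 is a methyl group on C8 that holds H6. On the right-hand side stands the dienamine, an isomer of that imine, with a methylene end at C6 and a hydrogen on nitrogen.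

For both members the bookkeeping is identical. The right-hand side has the N4-H6 bond, which the left-hand side lacks, and C6-H6 is gone. C3-N4 drops to a single bond and C9-C3 rises to a double bond. C8-C9 drops to a single bond and C6-C8 rises to a double bond.

The changed group is bonded directly to C8 on both sides of each reaction, and C8 is an atom whose bonds change. In the 3-nitrophenyl member a ring carbon is attached to C8, and the nitro group sits further off, meta to that carbon. In the tert-butoxy member oxygen is attached to C8, and the tertiary carbon with its three methyl groups sits further off, on that oxygen.

A difference of 1.0 kcal/mol or less is too close to call; above that, the lower reaction energy is the more negative or less positive one; right-hand side less left-hand side, taken between the reactant and the product, each at its lowest located minimum: that is either member's reaction energy; the same structures, those optimised in the gas phase, are used in both media; what is compared throughout is the electronic reaction energy at B3LYP-D3(BJ)/def2-SVP.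

For the reaction energy in the gas phase the calculation returns 2.0 kcal/mol for the 3-nitrophenyl member and 1.5 kcal/mol for the tert-butoxy member: too close to call, the difference being 0.5 kcal/mol.

The 3-nitrophenyl member's reaction energy in a conductor-like polarizable continuum model of acetonitrile amounts to 1.3 kcal/mol, the tert-butoxy member's to 2.6 kcal/mol: the 3-nitrophenyl member is lower in reaction energy by 1.3 kcal/mol.

Subtracting the 3-nitrophenyl member's reaction energy from the tert-butoxy member's gives the energy of a formal exchange: the tert-butoxy member's reaction forwards, the 3-nitrophenyl member's backwards.

The 3-nitrophenyl member's reaction energy shifts by -0.7 kcal/mol between the gas phase and the conductor-like model of acetonitrile; the tert-butoxy member's shifts by +1.1 kcal/mol: the difference goes from -0.5 kcal/mol to +1.3 kcal/mol, a change of 1.8 kcal/mol.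

The count for this class covers 146 pairs built from 120 reactions: a pair's difference changes by a median of 0.9 kcal/mol, against 0.7 kcal/mol for a reaction energy alone, both as sizes; in eight pairs out of ten the change is 1.9 kcal/mol or less; a lower member can be named in the gas phase in 95 pairs: in the conductor-like model of acetonitrile the same member is lower in 87, the other in none, and the call is too close in 8; this pair was itself counted for the class.

For one more pair from the class, estimate the difference in the conductor-like model of acetonitrile by the one in the gas phase; eight times out of ten the two lie within 1.9 kcal/mol; of the 95 ranked pairs the ranking survives in 87; here the difference is no steadier than a single reaction energy, whose median shift is 0.7 kcal/mol against 0.9 kcal/mol; the accuracy of the continuum model is not what these counts test.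

Held against that rule, this pair's difference changes by 1.8 kcal/mol, within the rule's 1.9 kcal/mol; in the gas phase no lower member can be named, while in the conductor-like model of acetonitrile the 3-nitrophenyl member lies lower.

How often such an estimate holds was counted on some computed cases of the class; for further cases it may hold less often.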